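Read the two reactions as drawn: `COC[N:3]=[N+:9]=[N-:7].C[C:4]#[C:6]c1ncco1>>COC[n:3]1[n:9][n:7][c:6](-c2ncco2)[c:4]1C` and `COC[N:3]=[N+:9]=[N-:7].C[C:4]#[C:6]C(F)F>>COC[n:3]1[n:9][n:7][c:6](C(F)F)[c:4]1C`. The azide is the same in both. N3 carries the methoxymethyl group, N7 is the terminal nitrogen, and N9 stands between them. On the alkyne, C4 bears a methyl group. C6 bears the group that varies: the oxazol-2-yl ring in one member, the difluoromethyl group in the other. N3-C4 and N7-C6 form, so the varied group stands directly on an atom that gains a bond. N3, N9, N7, C6 and C4 close into a ring of five atoms.

What does the change on C6 do to the barrier? From the structures, the difluoromethyl group would act by induction alone. The forecaster reasoned that this group would offer no pi system at C6. The oxazol-2-yl ring should also withdraw electrons and should be conjugated with the triple bond as well. Conjugation should lower the acceptor orbital of the alkyne more effectively than induction alone. The forecaster argued that this ring could spread the character developing at C6 over its own pi system. The forecaster concluded that the oxazol-2-yl member would have the lower barrier and estimated the gap. Unless something else is named, an energy here is an electronic energy at ωB97M-V/def2-TZVP on geometries from B3LYP-D3(BJ)/def2-SVP in the gas phase, and a barrier is counted from the complex of the two partners. As to the order of the two barriers, the blind forecast that the oxazol-2-yl member would have the lower barrier does not hold: the barrier in electronic energy above the complex of the two partners at ωB97M-V/def2-TZVP//B3LYP-D3(BJ)/def2-SVP in the gas phase for the difluoromethyl member, 23.2 kcal/mol, is lower than that for the oxazol-2-yl member, 24.5 kcal/mol. The blind forecast of 1.5 kcal/mol for the gap by which the oxazol-2-yl member would lie below the other, both barriers taken in electronic energy above the complex of the two partners at ωB97M-V/def2-TZVP//B3LYP-D3(BJ)/def2-SVP in the gas phase, came out 2.8 kcal/mol too large. Set side by side in the calculation, the barrier in electronic energy above the complex of the two partners at ωB97M-V/def2-TZVP//B3LYP-D3(BJ)/def2-SVP in the gas phase of the oxazol-2-yl member lies 1.3 kcal/mol above that of the difluoromethyl member.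

What do the two transition states look like? The charges are IAO charges and the bond orders are of Wiberg's kind, in the IAO basis, at B3LYP-D3(BJ)/def2-SVP. The varied group stands on C6. The bond to ask about next is N7-C6, then N3-C4. At the transition state of the difluoromethyl member, N7-C6 and N3-C4 are about equally far along, and at the transition state of the oxazol-2-yl member, N3-C4 and N7-C6 are about equally far along.

What charge sits on the terminal nitrogen? The calculation shows N7 with a charge of -0.15 e at the transition state of the difluoromethyl member, and beside it N7 with a charge of -0.13 e at the transition state of the oxazol-2-yl member. For the remaining comparisons, the two members are about the same in the share of its change in bond order that N3-C4 has made, the share of its change in bond order that N7-C6 has made, the charge on N3, the charge on C4 and the charge on C6, all at the transition state. The transition state is early in both members.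

Where does each path end? The reaction energy in electronic energy between the minima at the two ends of the path at ωB97M-V/def2-TZVP//B3LYP-D3(BJ)/def2-SVP in the gas phase for the difluoromethyl member, -70.4 kcal/mol, and that for the oxazol-2-yl member, -70.1 kcal/mol, are about the same.

How far does the barrier hang on the level? The geometry's own level comes to a barrier for the difluoromethyl member of 20.0 kcal/mol in electronic energy above the complex of the two partners at B3LYP-D3(BJ)/def2-SVP in the gas phase. Beside it stands a barrier for the oxazol-2-yl member of 21.1 kcal/mol in electronic energy above the complex of the two partners at B3LYP-D3(BJ)/def2-SVP in the gas phase.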